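`Cl[C:1]1=[CH:9][CH:4]=[CH:3]CC1.O=C(C(F)(F)F)[CH:7]=[CH2:5]`

One group separates the two reactions: the carbonyl substituent on C7 of the dienophile is a trifluoroacetyl group in one member and a formyl group in the other. The trifluoroacetyl member is drawn as `Cl[C:1]1=[CH:9][CH:4]=[CH:3]CC1.O=C(C(F)(F)F)[CH:7]=[CH2:5]>>O=C(C(F)(F)F)[C@@H:7]1[C@:1]2(Cl)CC[C@@H:3]([CH:4]=[CH:9]2)[CH2:5]1`. The formyl member has the same diene and takes the dienophile `O=C[CH:7]=[CH2:5]`. In the diene, C1 carries the chlorine, and C1 and C3 are the two ends of the conjugated system. Two bonds form in each reaction: C1-C7 joins the chlorine-bearing carbon to the carbon with the varied group, and C3-C5 joins the other diene end to the methylene end of the dienophile. C7-C5 drops to a single bond, as do C1-C9 and C4-C3, while C9-C4 rises to a double bond. The varied group thus stands directly on an atom that gains a bond, and C5, the end of the other new bond, is the neighbour of that atom.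

What does the exchange of the group do to the barrier? What happens at the transition state to the new bond at C7, and to the one at C5? What charge sits on C7, and where does the step end?

Here the level is ωB97M-V/def2-TZVP//B3LYP-D3(BJ)/def2-SVP in the gas phase, energies are told in electronic energy and a barrier is measured from the separated molecules, save where something else is named. In the calculation, going from the formyl member to the trifluoroacetyl member lowers the barrier in electronic energy above the separated molecules at ωB97M-V/def2-TZVP//B3LYP-D3(BJ)/def2-SVP in the gas phase by 3.0 kcal/mol, from 18.5 kcal/mol to 15.5 kcal/mol.

Each member passes through an exo transition state with a ring of six reacting atoms, and with the carbonyl group on C7 s-cis to the reacting C7-C5 double bond. The bond orders are of Wiberg's kind, in the IAO basis and the charges are IAO charges, at B3LYP-D3(BJ)/def2-SVP. The inspection of lengths starts at the atom that carries the group: how long is C1-C7 at each saddle point? C1-C7 at the transition state of the trifluoroacetyl member, 2.75 Å, is longer than that bond at the transition state of the formyl member, 2.57 Å. And the new bond at the methylene end? C3-C5 at the transition state of the formyl member, 2.07 Å, is longer than that bond at the transition state of the trifluoroacetyl member, 2.01 Å. Which of the two bonds has come further within each member? C3-C5 is further along than C1-C7 at the transition state of the formyl member, and C3-C5 is further along than C1-C7 at the transition state of the trifluoroacetyl member. As for the position on the path, the transition state is early in both members.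

The atom bearing the varied group shows a charge of -0.22 e on C7 at the transition state of the formyl member, beside a charge of -0.24 e on C7 at the transition state of the trifluoroacetyl member. Among the other reacting atoms, the two members are about the same in the charge on C1, the charge on C3 and the charge on C5, all at the transition state.

The step closes to a bicyclic product, drawn for the trifluoroacetyl member as `O=C([C@H]1C[C@@H]2C=C[C@@]1(Cl)CC2)C(F)(F)F`. Where does each member end in energy? The reaction energy in electronic energy between the separate, relaxed molecules of the two sides at ωB97M-V/def2-TZVP//B3LYP-D3(BJ)/def2-SVP in the gas phase for the formyl member, -37.1 kcal/mol, and that for the trifluoroacetyl member, -37.5 kcal/mol, are about the same.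

Does the barrier go along with the C1-C7 distance at the transition state? In this pair the lower barrier in electronic energy above the separated molecules at ωB97M-V/def2-TZVP//B3LYP-D3(BJ)/def2-SVP in the gas phase goes with the longer C1-C7 distance at the transition state.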